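The chloro member is drawn as `Cl[C:3]([CH:4]=[CH2:5])=[CH2:9].C/[N:6]=[CH:2]/C1CC1>>C[N:6]1[CH2:9][C:3](Cl)=[CH:4][CH2:5][C@H:2]1C1CC1`, and the methoxy member as `CO[C:3]([CH:4]=[CH2:5])=[CH2:9].C/[N:6]=[CH:2]/C1CC1>>CO[C:3]1=[CH:4][CH2:5][C@@H:2](C2CC2)[N:6](C)[CH2:9]1`. In both members C2 carries a cyclopropyl group and N6 a methyl group. Two bonds form, C5-C2 and C9-N6, and they close a ring of six atoms. As drawn, C4-C3 rises to a double bond, C5-C4 drops to a single bond, C3-C9 drops to a single bond and C2-N6 drops to a single bond. The one change sits on C3, with chlorine in one member and a methoxy group in the other. C3 is joined to C9 and to C4, and it takes part in neither new bond.

The forecaster reasoned that the methoxy group would push the filled orbital of the diene up as a strong donor. The forecaster judged that chlorine would leave that orbital roughly in place. It reasoned that the link of C9 to N6 would shrink the methoxy advantage without erasing it. The forecaster concluded that the methoxy member should have the lower barrier, and it guessed a gap between the two.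

Unless something else is named, an energy here is an electronic energy at ωB97M-V/def2-TZVP on geometries from B3LYP-D3(BJ)/def2-SVP in the gas phase and a barrier is counted from the separated molecules. The blind forecast that the methoxy member would have the lower barrier does not hold: the barrier in electronic energy above the separated molecules at ωB97M-V/def2-TZVP//B3LYP-D3(BJ)/def2-SVP in the gas phase for the chloro member, 24.4 kcal/mol, is lower than that for the methoxy member, 30.6 kcal/mol. As to the size of the difference, the blind forecast of 3.0 kcal/mol for the gap by which the methoxy member would lie below the other, both barriers taken in electronic energy above the separated molecules at ωB97M-V/def2-TZVP//B3LYP-D3(BJ)/def2-SVP in the gas phase, came out 9.2 kcal/mol too large. Between the two members, the barrier in electronic energy above the separated molecules at ωB97M-V/def2-TZVP//B3LYP-D3(BJ)/def2-SVP in the gas phase of the chloro member lies 6.2 kcal/mol below that of the methoxy member.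

For reading each transition state bond by bond, the bond orders are of Wiberg's kind, in the IAO basis, at B3LYP-D3(BJ)/def2-SVP. The group on C3 stands next to C9. The bond to take up here is C9-N6. The share of its change in bond order that C9-N6 has made at the transition state of the chloro member, 56%, is larger than that at the transition state of the methoxy member, 48%. At the other new bond, the share of its change in bond order that C5-C2 has made at the transition state of the methoxy member, 36%, is larger than that at the transition state of the chloro member, 19%. Within the chloro member, at the transition state of the chloro member, C9-N6 is further along than C5-C2. Over both new bonds, the mean share of their change in bond order that the two forming bonds have made at the transition state of the methoxy member, 42%, and that at the transition state of the chloro member, 37%, are about the same. On how evenly the two bonds change, the synchronicity at the transition state of the chloro member, 0.50, is smaller than that at the transition state of the methoxy member, 0.86. As for the place on the path, the transition state of the chloro member is early, and the transition state of the methoxy member is central.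

Where the step ends, the reaction energy in electronic energy between the separate, relaxed molecules of the two sides at ωB97M-V/def2-TZVP//B3LYP-D3(BJ)/def2-SVP in the gas phase for the chloro member, -33.8 kcal/mol, is lower than that for the methoxy member, -31.7 kcal/mol. A second pair of barriers stands beside the first: the barrier in electronic energy above the separated molecules at B3LYP-D3(BJ)/def2-SVP in the gas phase for the methoxy member, 24.1 kcal/mol, is higher than that for the chloro member, 17.7 kcal/mol.

Does the progress of C5-C2 at the transition state go along with the barrier here?

In this pair the lower barrier in electronic energy above the separated molecules at ωB97M-V/def2-TZVP//B3LYP-D3(BJ)/def2-SVP in the gas phase goes with the smaller share of its change in bond order that C5-C2 has made at the transition state.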